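Take the step `CCO/[CH:9]=[CH:5]/[CH2:2][B:7](OC)OC>>CCO[C@@H:9]([CH:5]=[CH2:2])[B:7](OC)OC` and read off what has to happen: B7-C9 forms and B7-C2 breaks. Boron starts on the methylene carbon C2 and ends on C9, the carbon that bears the ethoxy group. What happens to the carbon chain in between? C2-C5 rises to a double bond and C5-C9 drops to a single bond, so the double bond moves from one side of C5 to the other. The two methoxy groups stay on boron on both sides of the arrow.

The step drawn here, read from left to right, is a 1,3-borotropic shift of an allylboron compound.

You have the structures, so where does the energy come in? The saddle point and the minima on both sides were optimised at B3LYP-D3(BJ)/def2-SVP, and every other level you meet today is a single point on those geometries. That leaves two questions open. How high is the barrier at this one saddle point, and how far does its number differ from level to level? And what does each level give for the reaction energy?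

Unless something else is named, barriers are counted from the minimum at the reactant end of the path and given in electronic energy, in the gas phase, at B3LYP-D3(BJ)/def2-SVP. Begin with the level of the geometry itself: the calculation gives a barrier that comes to 42.6 kcal/mol above the minimum at the reactant end of the path, in electronic energy at B3LYP-D3(BJ)/def2-SVP in the gas phase. And between the two ends of the path? There the step has a 5.9 kcal/mol reaction energy between the minima at the two ends of the path, in electronic energy at B3LYP-D3(BJ)/def2-SVP in the gas phase.

Now turn to ωB97M-V/def2-TZVP, a single point on those geometries. For this saddle point you get a barrier that comes to 42.1 kcal/mol above the minimum at the reactant end of the path, in electronic energy at ωB97M-V/def2-TZVP//B3LYP-D3(BJ)/def2-SVP in the gas phase. For the two ends, you get a 6.1 kcal/mol reaction energy between the minima at the two ends of the path, in electronic energy at ωB97M-V/def2-TZVP//B3LYP-D3(BJ)/def2-SVP in the gas phase. What is the shift from the geometry's own level? Set against B3LYP-D3(BJ)/def2-SVP, ωB97M-V/def2-TZVP//B3LYP-D3(BJ)/def2-SVP moves the barrier, counted from the minimum at the reactant end of the path, by 0.5 kcal/mol: the two values count as about the same; both barriers are in electronic energy in the gas phase.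

The other single point is at ωB97X-D/6-311+G(d,p). Here the saddle point gives a barrier that comes to 42.6 kcal/mol above the minimum at the reactant end of the path, in electronic energy at ωB97X-D/6-311+G(d,p)//B3LYP-D3(BJ)/def2-SVP in the gas phase. The two ends of the path come out with a 6.3 kcal/mol reaction energy between the minima at the two ends of the path, in electronic energy at ωB97X-D/6-311+G(d,p)//B3LYP-D3(BJ)/def2-SVP in the gas phase. And the shift this time? Set against B3LYP-D3(BJ)/def2-SVP, ωB97X-D/6-311+G(d,p)//B3LYP-D3(BJ)/def2-SVP moves the barrier, counted from the minimum at the reactant end of the path, by 0.0 kcal/mol: the two values count as about the same; both barriers are in electronic energy in the gas phase.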